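Which groups sit on or next to the reacting atoms in `C[NH:8]O.C=[C:9](C)[C:6](=O)O>>C[N:8](O)[C:6](=O)O.C=[CH:9]C`?

A carbon-hydrogen bond forms, a carbon-nitrogen bond forms, a carbon-carbon bond breaks and a hydrogen-nitrogen bond breaks: this step and the other members of its class, steps that start from two molecules, taken from a public data set and computed anew, share this pattern of bonds. The class takes in which changing bonds share an atom and leaves out all else in a structure; in size the members go up to 10 non-hydrogen atoms.

One molecule is methylhydroxylamine. Its N8 carries a methyl group, a hydroxyl group and H8, the one hydrogen on that nitrogen. The other molecule is methacrylic acid. Its C9 is an alkene carbon, double-bonded to a methylene end and bearing a methyl group as well as C6. C6 is the carbon of the carboxylic acid group, with a carbonyl oxygen and a hydroxyl group on it.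

Which bonds change between these named atoms? The C6-C9 bond breaks, which parts the carboxylic acid carbon from the alkene carbon. The N8-H8 bond breaks too. N8-C6 forms, and H8-C9 forms. At the saddle point H8, N8, C6 and C9 make up a ring of four reacting atoms.

What is new in the products? The new N8-C6 bond gives a carbamic acid, in which N8 now bears the methyl group, the hydroxyl group and the carbonyl carbon C6. The new H8-C9 bond gives propene, in which C9 bears the former H8 in place of the acid group.

Barriers from the separated molecules, in electronic energy, in the gas phase, on geometries optimised at B3LYP-D3(BJ)/def2-SVP.

The barrier of this step: 65.8 kcal/mol at M06-2X/def2-TZVP; 66.5 kcal/mol at ωB97M-V/def2-TZVP; the move, +0.7 kcal/mol. Among the 90 steps of its class computed alike the median move is +0.6 kcal/mol; between +0.1 kcal/mol and +1.1 kcal/mol lie eight of ten: this step lies inside that span. For a next step of this class computed alike, add the class's median to its barrier at M06-2X/def2-TZVP and allow 0.5 kcal/mol either way for the barrier at ωB97M-V/def2-TZVP: in the class itself that held for eight of ten or more of the steps. Taken as it is, this step's barrier at M06-2X/def2-TZVP misses the one at ωB97M-V/def2-TZVP by 0.7 kcal/mol; with the median added it reads 66.4 kcal/mol and misses by 0.1 kcal/mol: within the allowance. The 90 steps counted include this step.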